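Which groups stand at the reacting atoms of this open-chain ether, and what does the step make of it?

Let us start from the drawing, with the reaction as it stands: `CC(=O)/[CH:1]=[CH:3]/COC/[CH:8]=[CH:9]/[CH:2]=[CH2:6]>>CC(=O)[C@@H:1]1[CH2:6][CH:2]=[CH:9][C@H:8]2COC[C@H:3]21`.

The step drawn here, read from left to right, is an intramolecular Diels-Alder reaction.

On the left is an open chain with a ketone at one end, a methylene end at the other and an ether oxygen in the middle. C1 carries the carbonyl group of that ketone, which also bears a methyl group, and C1 is double-bonded to C3. C3 carries a methylene group bonded to the ether oxygen, and a further methylene group links that oxygen to C8. C8 is double-bonded to C9, C9 is singly bonded to C2, and C2 is double-bonded to C6, the methylene end of the chain.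

On the right is a bicyclic ether. Its six-membered carbocycle runs through C1, C6, C2, C9, C8 and C3. Its five-membered ring runs through C3, C8, the two methylene groups and the ether oxygen, and the two rings share C3 and C8. Stereocentres are drawn at C1, C3 and C8.

Two bonds are new on the right: C6-C1 forms and C8-C3 forms. C1-C3 drops to a single bond, C6-C2 drops to a single bond and C9-C8 drops to a single bond. C2-C9 rises to a double bond.

One set of geometries, optimised at B3LYP-D3(BJ)/def2-SVP, serves both levels; the energies are electronic, in the gas phase; each reaction energy is taken between the reactant and the product, each at its lowest located minimum. The reaction energy of this step is -34.4 kcal/mol at M06-2X/def2-TZVP, -37.6 kcal/mol at ωB97M-V/def2-TZVP; that is a shift of -3.2 kcal/mol. Over 360 counted steps of this class, the median shift is -3.2 kcal/mol, with eight of ten between -4.0 kcal/mol and -2.5 kcal/mol; this step is among those counted and lies inside that span. For a further step in this class, the reaction energy at ωB97M-V/def2-TZVP is estimated as the one at M06-2X/def2-TZVP less 3.2 kcal/mol, usually to within 0.8 kcal/mol (how far that span reaches from its median); it is the shift's spread that the margin measures: how near either level comes to the true value is another matter. On this step -34.4 kcal/mol less 3.2 kcal/mol gives -37.6 kcal/mol, which is the value computed at ωB97M-V/def2-TZVP to the tenth.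

How often such an estimate holds was counted on some computed cases of the class; for further cases it may hold less often.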